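What happens, bond by bond, when this ring comes apart, and how high is the climb?

Let us start from the drawing: `CN(C)C(=O)[C@@:4]1(C(F)(F)F)[CH2:6][C:1](=O)[O:7]1>>CN(C)C(=O)[C:4](C(F)(F)F)=[CH2:6].O=[C:1]=[O:7]`. The ring on the left has four atoms. C4 carries two groups outside the ring, a dimethylamide group and a trifluoromethyl group, and inside the ring it is bonded to O7 and to C6. C6 is a plain methylene carbon that links C4 to C1. C1 is a carbonyl carbon, and its ring bond to O7 closes the ring. On the right stand two separate molecules. One is an alkene in which C4 is doubly bonded to C6 and keeps both of its groups. The other is carbon dioxide, made up of C1, O7 and the carbonyl oxygen of C1.

As drawn, from left to right, this step is a loss of carbon dioxide from a beta-lactone ([2+2] cycloreversion to an alkene).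

Now compare the two sides atom by atom. Two bonds break, C6-C1 and C4-O7. C6-C4 rises to a double bond. O7-C1 rises to a double bond. Every bond of the ring is on that list, and the dimethylamide and trifluoromethyl groups have no bond on it.

That leaves three things open. How high is the barrier? Where along the path does the transition state lie? And do the two breaking bonds go together or one after the other?

To walk along the path we need two conventions. As we go, the level is B3LYP-D3(BJ)/def2-SVP in the gas phase and the energies are given in electronic energy, unless something else is named; a barrier is counted from the minimum at the reactant end of the path. By bond order is meant the Wiberg bond order in the IAO basis, by charge the IAO charge.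

Keep your eye on the two bonds that break: at 24% of the stretch of the path in which the bonds change the electronic energy at B3LYP-D3(BJ)/def2-SVP in the gas phase is 26.9 kcal/mol above the minimum at the reactant end of the path, with C6-C1 at 1.53 Å (bond order 0.91), C4-O7 at 1.92 Å (0.66).

Now look for the top of the climb. The transition state comes at 58% of the stretch of the path in which the bonds change. Judged by how far the bond changes have come, the transition state is late. What do the two breaking bonds look like at that saddle point? At 58% of the stretch of the path in which the bonds change the electronic energy at B3LYP-D3(BJ)/def2-SVP in the gas phase is 43.1 kcal/mol above the minimum at the reactant end of the path, with C6-C1 at 1.75 Å (bond order 0.58), C4-O7 at 2.24 Å (0.16).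

That settles the place of the top, and its height is the next thing to write down. The climb from the ring comes out as a 43.1 kcal/mol barrier in electronic energy above the minimum at the reactant end of the path at B3LYP-D3(BJ)/def2-SVP in the gas phase. Beside it stands a 51.1 kcal/mol barrier in electronic energy above the minimum at the reactant end of the path at ωB97M-V/def2-TZVP//B3LYP-D3(BJ)/def2-SVP in the gas phase.

Now for the third question, the one about the two breaking bonds. Along the path the bonds change in one stage. As for the sequence, along the path C6-C1 lags behind C4-O7. How far apart do the two bonds lie on the path? C4-O7 reaches half of its change at 41% of the stretch of the path in which the bonds change, and C6-C1 reaches half of its change at 64% of that stretch.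

Then move on over the top and look again at the same two links, the one from C6 to C1 and the one from O7 to C4. At 96% of the stretch of the path in which the bonds change the electronic energy at B3LYP-D3(BJ)/def2-SVP in the gas phase is 19.4 kcal/mol above the minimum at the reactant end of the path, with C6-C1 at 2.19 Å (bond order 0.10), C4-O7 at 2.42 Å (0.02). At 96% of that stretch the path is not yet at its end: the energy there lies 32.4 kcal/mol above the minimum at the product end of the path. The reaction has a -13.0 kcal/mol reaction energy in electronic energy between the minima at the two ends of the path at B3LYP-D3(BJ)/def2-SVP in the gas phase.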